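The forecaster saw the drawn structures and the bonds that change. What it could not see was any energy, any length, any bond order or any charge from the calculation. The step as drawn is `COC[C:4](C(C)C)=[O+:1][BH3-:3]>>COC[C@@H:4](C(C)C)[O:1][BH2:3]`. As drawn, from left to right, this step is a hydride shift from boron to carbon in the Lewis adduct of a borane and a carbonyl compound.

Start with what the drawing offers. On the left, B3 is bonded to O1 and carries H3 and two further hydrogens, and it bears the formal minus charge. O1 bears the formal plus and is double-bonded to C4. C4 also carries an isopropyl group and a methoxymethyl group. On the right, the former H3 is bonded to C4, both formal charges are gone, and C4 carries four different groups. The H3-C4 bond forms, B3-H3 breaks, and C4-O1 drops to a single bond.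

The forecaster pictured boron handing H3 across to C4 while the oxygen stayed on boron. It thought the delivery would be awkward in its geometry. It reasoned that a hydride polarized toward an electrophilic carbon should still go over readily. It judged that C4 had no strong stabilizing substituents, and it expected this to keep the barrier down. The forecaster argued that the alkyl-type groups on C4 would push the barrier up a little. It expected the ether oxygen to act mainly as a small inductive pull that would ease the arrival of the hydride. From all this the forecaster guessed a single figure for the barrier. For the transition state it expected B3-H3 to be stretched noticeably past a normal length. It expected H3-C4 to be still long, with that bond far from finished. The forecaster assumed that the step would release energy, and it concluded that the transition state would be early.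

Now to the calculation. What follows is electronic energy at ωB97M-V/def2-TZVP on geometries from B3LYP-D3(BJ)/def2-SVP in the gas phase wherever nothing else is named, with each barrier counted from the reactant at its lowest located minimum. How high is the climb? For this step the calculation gives a barrier of 14.6 kcal/mol in electronic energy above the reactant at its lowest located minimum at ωB97M-V/def2-TZVP//B3LYP-D3(BJ)/def2-SVP in the gas phase. The blind forecast of 12.0 kcal/mol for the barrier in electronic energy above the reactant at its lowest located minimum at ωB97M-V/def2-TZVP//B3LYP-D3(BJ)/def2-SVP in the gas phase came out 2.6 kcal/mol too low. The same step carries a -32.8 kcal/mol reaction energy in electronic energy between the separate, relaxed molecules of the two sides at ωB97M-V/def2-TZVP//B3LYP-D3(BJ)/def2-SVP in the gas phase.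

Next, the geometry. For the bond being made, the reference point is H3-C4 measuring 1.10 Å at the product end of the path. The optimised structure has H3-C4 measuring 2.12 Å at the transition state. The forecast of 1.45 Å for H3-C4 came out 0.67 Å too short. For the bond being broken, the reference point is B3-H3 measuring 1.23 Å at the reactant end of the path. The optimised structure has B3-H3 measuring 1.24 Å at the transition state. The forecast of 1.35 Å for B3-H3 came out 0.11 Å too long.

What do the electrons do on the way up? Bond orders are Wiberg bond orders in the IAO basis and charges are IAO charges, at B3LYP-D3(BJ)/def2-SVP. B3 carries -0.27 e on B3 at the reactant end of the path and then -0.20 e on B3 at the transition state. C4 carries 0.39 e on C4 at the reactant end of the path and then 0.44 e on C4 at the transition state. The hydrogen in transit carries -0.04 e on H3 at the reactant end of the path and then -0.04 e on H3 at the transition state.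

The bond orders come last. The two bonds to the moving hydrogen show an H3-C4 bond order of 0.05 and a B3-H3 bond order of 0.89. The two bonds to oxygen show a C4-O1 bond order of 1.46 and a B3-O1 bond order of 0.54. H3-C4 has made 3% of its change in bond order, and B3-H3 has made 7% of its change in bond order. The two forming and breaking bonds have made 5% of their change in bond order on average. B3-H3 and H3-C4 are about equally far along at the transition state. The path runs in one stage. The blind forecast that the transition state would be early holds: the saddle point is early.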